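`CC(C)[C:1](C)=[C:8]=O.C[CH:5]=[O:6]>>CC(C)[C@@:1]1(C)[C:8](=O)[O:6][C@@H:5]1C`

`CC(C)[C:1](C)=[C:8]=O.CC(C)[CH:5]=[O:6]>>CC(C)[C@@:1]1(C)[C:8](=O)[O:6][C@@H:5]1C(C)C`

The two reactions drawn here belong to one class: read from left to right, each is a [2+2] cycloaddition of a ketene with a carbonyl compound to a beta-lactone.

Both the methyl member and the isopropyl member start from the same ketene, and in both it meets an aldehyde. The ketene carbon C1 carries a methyl group and an isopropyl group and is double-bonded to C8, which is double-bonded to its oxygen. The aldehyde brings a carbonyl, C5 double-bonded to O6, with one hydrogen on C5. The new bonds are C1-C5 and C8-O6: C1 of the ketene joins the aldehyde carbon, and the aldehyde oxygen joins the central ketene carbon. C1-C8 drops to a single bond, C5-O6 drops to a single bond, and no atom leaves. The one change between the reactions is the group on C5. In the methyl member that group is a methyl, so the aldehyde has two carbons; in the isopropyl member it is an isopropyl, so the aldehyde has four. Either way the group sits directly on C5, an atom that gains a bond. The products are beta-lactones, each a four-membered ring with a carbonyl in it. Reading round the ring gives C1, C5, O6, C8; C8 keeps its oxygen as the lactone carbonyl, C1 carries its methyl and isopropyl groups, and C5 carries its hydrogen and the varied group.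

The numbers compared are electronic energies in the gas phase; the two barriers have one kind of zero: the separated molecules; the geometries come from B3LYP-D3(BJ)/def2-SVP for both levels; no lower barrier is named where the two lie within 1.0 kcal/mol.

For the methyl member the barrier at B3LYP-D3(BJ)/def2-SVP is 21.5 kcal/mol, for the isopropyl member it is 21.4 kcal/mol, a gap of 0.1 kcal/mol: too close to call.

The barriers at ωB97M-V/def2-TZVP are 26.5 kcal/mol for the methyl member and 24.7 kcal/mol for the isopropyl member: the isopropyl member has the lower one, by 1.8 kcal/mol.

Going from B3LYP-D3(BJ)/def2-SVP to ωB97M-V/def2-TZVP, the barrier of the methyl member moves by +5.0 kcal/mol, that of the isopropyl member by +3.3 kcal/mol; with its sign, as the isopropyl member's barrier less the methyl member's, the gap reads -0.1 kcal/mol and then -1.8 kcal/mol: a move of 1.7 kcal/mol.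

With 461 pairs of 357 reactions of this class counted, by size, the median move is 4.7 kcal/mol for a barrier and 0.7 kcal/mol for a gap, and eight gaps of ten move by 1.5 kcal/mol or less; of the 338 pairs whose gap is called at B3LYP-D3(BJ)/def2-SVP, the order is kept at ωB97M-V/def2-TZVP by 306, turned round by 4 and too close to call for 28; the count holds this pair too.

For a further pair of this class, take the gap at B3LYP-D3(BJ)/def2-SVP as the estimate of the gap at ωB97M-V/def2-TZVP, usually to within 1.5 kcal/mol; a single barrier is another matter: its median move, 4.7 kcal/mol, is at least twice the gap's, 0.7 kcal/mol; what is counted is how the change of level carries through a pair, not the error of either level.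

This pair's gap moves by 1.7 kcal/mol, beyond the 1.5 kcal/mol that eight of ten keep; the order of the two is too close to call at B3LYP-D3(BJ)/def2-SVP and called at ωB97M-V/def2-TZVP, with the isopropyl member the lower.

How often such an estimate holds was counted on some computed cases of the class; for further cases it may hold less often.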